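Look at `C=[CH:3][C@H:1](N)[C:7](=O)[OH:6]` and ask yourself what you would think if somebody told you it splits into `N[CH:1]=[C:7]=O` and `C=[CH:3][OH:6]` in one go. The forecaster reasoned that the four atoms C1, C3, O6 and C7 would have to close up into a small cyclic array. It thought that such a four-center reorganisation should be disfavoured by orbital symmetry and by the smallness of the ring. A very high barrier was therefore expected.

What help did the forecaster see in the substituents? It reasoned that the amino group on C1 could support the developing double bond toward C7, and that the vinyl group would let the oxygen arrive at a carbon of a pi system. To the forecaster, this help would count for little. It judged that the loss of the hydroxyl group from C7 should be costly, and that the products should lie well above the reactant. An energetically unfavourable reaction would ordinarily push the saddle point toward the products. The forecaster argued that the distortion would be spread over several bonds, so it expected a central transition state. Both breaking bonds were expected to be strongly stretched there, with C1-C3 guessed to be the longer of the two.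

Before any number, read the drawing with me. Here is the labelled reaction: `C=[CH:3][C@H:1](N)[C:7](=O)[OH:6]>>N[CH:1]=[C:7]=O.C=[CH:3][OH:6]`. The hydroxyl oxygen O6 sits on the carboxyl carbon C7. C7 is joined to C1, which carries the amino group. C1 is joined to the vinyl carbon C3. In the products O6 is found on C3, so C3-O6 forms, while C1-C3 breaks and C7-O6 breaks. C1-C7 rises to a double bond in the ketene fragment. The reacting atoms form a ring of four atoms at the transition state.

Now the geometry. How long is the carbon-carbon bond to begin with? The optimised structure has C1-C3 at 1.52 Å at the reactant end of the path, and at the saddle point you find C1-C3 at 1.66 Å at the transition state. On this length, the forecast of 2.10 Å for C1-C3 is 0.44 Å longer than the calculated value.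

Turn to the bond between the carboxyl carbon and its hydroxyl oxygen. It starts as C7-O6 at 1.35 Å at the reactant end of the path, and the saddle point shows C7-O6 at 2.13 Å at the transition state. The forecast of 1.90 Å for C7-O6 is 0.23 Å shorter than the calculated value.

And the new bond? The computed geometry puts C3-O6 at 1.55 Å, to be set beside C3-O6 at 1.34 Å at the product end of the path.

How far has each bond come? A word on terms: by bond order is meant the Wiberg bond order in the IAO basis, by charge the IAO charge, at B3LYP-D3(BJ)/def2-SVP. With that settled, C7-O6 has made 80% of its change in bond order at the transition state, and C3-O6 has made 66% of its change in bond order. For the carbon-carbon bond, C1-C3 has made 26% of its change in bond order. As for the sequence, along the path C7-O6 changes before C1-C3, and along the path C3-O6 changes before C1-C3. Over the whole set, the three forming and breaking bonds have made 57% of their change in bond order on average at the transition state. Where the saddle point lies on the path: the blind forecast that the transition state would be central holds: this is a central transition state.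

That leaves the energies, and you need a convention for them: unless something else is named, an energy here is an electronic energy at ωB97M-V/def2-TZVP on geometries from B3LYP-D3(BJ)/def2-SVP in the gas phase, and a barrier is counted from the minimum at the reactant end of the path. What does the fragmentation cost overall? The calculation finds a reaction energy of 44.8 kcal/mol in electronic energy between the minima at the two ends of the path at ωB97M-V/def2-TZVP//B3LYP-D3(BJ)/def2-SVP in the gas phase. How high is the saddle point? Across the methods, the barrier in electronic energy above the minimum at the reactant end of the path in the gas phase, always with the saddle point and the minima on both sides as optimised at B3LYP-D3(BJ)/def2-SVP, comes to 95.2 kcal/mol at B3LYP-D3(BJ)/def2-SVP, 97.6 kcal/mol at M06-2X/def2-TZVP and 96.0 kcal/mol at ωB97M-V/def2-TZVP. For the height, the blind forecast of 70.0 kcal/mol for the barrier in electronic energy above the minimum at the reactant end of the path at ωB97M-V/def2-TZVP//B3LYP-D3(BJ)/def2-SVP in the gas phase lies 26.0 kcal/mol under the calculated value.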